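In `FC(F)(F)OC[CH2:7][N+:9]#[C-:8]>>FC(F)(F)OC[CH2:7][C:8]#[N:9]`, the methylene carbon C7 stands next to a second methylene group, and that group bears the oxygen of the trifluoromethoxy group. On its other side C7 is joined to N9, the nitrogen of the isocyano group, and C8 is the terminal carbon of that group. N9 carries a formal positive charge and C8 a formal negative charge. The C7-N9 bond breaks and the new bond C7-C8 forms. A triple bond joins C8 and N9 on both sides, and the formal charges of the left side are gone on the right.

As drawn, from left to right, this step is a rearrangement of an isocyanide to a nitrile.

How hard should this step be, judged from the structures alone? The forecaster reasoned that the cost lies in a bridged geometry. It pictured C7 partly bonded to both ends of the triple bond with the old bond largely broken. A primary alkyl carbon would delocalize little charge in that arrangement. The forecaster thought the trifluoromethoxy group would slightly disfavor positive character on C7. Its inductive pull through two saturated carbons should be small.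

And how far should the two sides lie apart? The forecaster reasoned that the gap between isocyanide and nitrile would decide the reaction energy. It expected the nitrile with its conventional triple bond to be considerably more stable than the formally charge-separated isocyanide. The substituents far from the reacting atoms should change this little.

How high is the barrier, then? Unless something else is named, an energy here is an electronic energy at ωB97M-V/def2-TZVP on geometries from B3LYP-D3(BJ)/def2-SVP in the gas phase, and a barrier is counted from the reactant at its lowest located minimum. On that footing the calculation finds a 37.5 kcal/mol barrier in electronic energy above the reactant at its lowest located minimum at ωB97M-V/def2-TZVP//B3LYP-D3(BJ)/def2-SVP in the gas phase. The blind forecast of 38.0 kcal/mol for the barrier in electronic energy above the reactant at its lowest located minimum at ωB97M-V/def2-TZVP//B3LYP-D3(BJ)/def2-SVP in the gas phase came out 0.5 kcal/mol too high, which counts as a hit.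

What does the barrier become in other kinds of energy? Adding the zero-point energy brings a 35.7 kcal/mol barrier in electronic energy with zero-point energy above the reactant at its lowest located minimum at ωB97M-V/def2-TZVP//B3LYP-D3(BJ)/def2-SVP in the gas phase. Enthalpy comes next, with a 35.7 kcal/mol barrier in enthalpy above the reactant at its lowest located minimum at ωB97M-V/def2-TZVP//B3LYP-D3(BJ)/def2-SVP in the gas phase. For free energy the computed value is a 35.8 kcal/mol barrier in free energy (harmonic, 1 atm) above the reactant at its lowest located minimum at ωB97M-V/def2-TZVP//B3LYP-D3(BJ)/def2-SVP in the gas phase. The treatment of the low modes gives a 35.8 kcal/mol barrier in free energy (low modes after Grimme, 1 atm) above the reactant at its lowest located minimum at ωB97M-V/def2-TZVP//B3LYP-D3(BJ)/def2-SVP in the gas phase. The standard state of a free energy is the reference pressure or molarity at which each species is taken. With the molar standard state the step shows a 35.8 kcal/mol barrier in free energy (harmonic, 1 M) above the reactant at its lowest located minimum at ωB97M-V/def2-TZVP//B3LYP-D3(BJ)/def2-SVP in the gas phase and a 35.8 kcal/mol barrier in free energy (low modes after Grimme, 1 M) above the reactant at its lowest located minimum at ωB97M-V/def2-TZVP//B3LYP-D3(BJ)/def2-SVP in the gas phase.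

From where is the count made? The reactant is one molecule, so there are no partners to separate. The minimum at the reactant end of the path is a starting point of its own, and from it the step has a 37.5 kcal/mol barrier in electronic energy above the minimum at the reactant end of the path at ωB97M-V/def2-TZVP//B3LYP-D3(BJ)/def2-SVP in the gas phase.

Where does the step lead? It ends at the nitrile `N#CCCOC(F)(F)F`. The geometry calculation has a reaction energy of -20.5 kcal/mol in electronic energy between the minima at the two ends of the path at B3LYP-D3(BJ)/def2-SVP in the gas phase. The path shows a reaction energy of -20.9 kcal/mol in electronic energy between the minima at the two ends of the path at ωB97M-V/def2-TZVP//B3LYP-D3(BJ)/def2-SVP in the gas phase. The step also has a reaction energy of -20.8 kcal/mol in electronic energy between the separate, relaxed molecules of the two sides at ωB97M-V/def2-TZVP//B3LYP-D3(BJ)/def2-SVP in the gas phase. The blind forecast of -21.0 kcal/mol for the reaction energy in electronic energy between the separate, relaxed molecules of the two sides at ωB97M-V/def2-TZVP//B3LYP-D3(BJ)/def2-SVP in the gas phase came out 0.2 kcal/mol too low, which counts as a hit.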